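`Br/[CH:8]=[CH:7]/[CH:4]=[CH2:5].COC(=O)[C:6](F)=[CH2:1]`

Bonds to be made: C5-C1 forms and C8-C6 forms. Those are the two new bonds, and no bond is broken outright. C5-C4, C7-C8 and C1-C6 each drop to a single bond, and C4-C7 rises to a double bond.

The partners are `Br/[CH:8]=[CH:7]/[CH:4]=[CH2:5]`, a bromo-substituted butadiene with the bromine on C8, and `COC(=O)[C:6](F)=[CH2:1]`, an alkene whose C6 carries both the fluorine and the methyl ester group while C1 is a plain methylene end. The product is `COC(=O)[C@@:6]1(F)[C@H:8](Br)[CH:7]=[CH:4][CH2:5][CH2:1]1`, a cyclohexene as drawn. C6 and C8 become neighbouring stereocentres in it, one with fluorine and the ester group, the other with bromine.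

At the saddle point the reacting atoms form a ring of six atoms; the diene unit is s-cis and the approach is exo. That saddle point and the minima on both sides were optimised at B3LYP-D3(BJ)/def2-SVP in the gas phase. Every other level below is a single point on those same geometries.

Questions for myself: how high is the barrier at the geometry's own level, what does each further level give for it, and how much energy is released?

Convention for these notes: unless something else is named, an energy here is an electronic energy at B3LYP-D3(BJ)/def2-SVP in the gas phase, and a barrier is counted from the separated molecules.

For the geometry's own level the result is a barrier of 10.7 kcal/mol in electronic energy above the separated molecules at B3LYP-D3(BJ)/def2-SVP in the gas phase. With it comes a reaction energy in electronic energy between the separate, relaxed molecules of the two sides at B3LYP-D3(BJ)/def2-SVP in the gas phase that comes to -47.7 kcal/mol.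

What does the dispersion term contribute? Here, at B3LYP-D3(BJ)/def2-SVP, in electronic energy, the D3(BJ) dispersion term lowers the barrier, counted from the separated molecules, by 10.8 kcal/mol. The single point with that term left out yields a barrier of 21.5 kcal/mol in electronic energy above the separated molecules at B3LYP/def2-SVP//B3LYP-D3(BJ)/def2-SVP in the gas phase.

Same family, other basis set: I get a barrier of 21.4 kcal/mol in electronic energy above the separated molecules at B3LYP/6-31G(d)//B3LYP-D3(BJ)/def2-SVP in the gas phase. Stated as a shift, in electronic energy in the gas phase, the change from B3LYP-D3(BJ)/def2-SVP to B3LYP/6-31G(d)//B3LYP-D3(BJ)/def2-SVP raises the barrier, counted from the separated molecules, by 10.7 kcal/mol.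

Now the three levels with the triple-zeta basis set. The next single point has a barrier of 12.3 kcal/mol in electronic energy above the separated molecules at PBE0-D3(BJ)/def2-TZVP//B3LYP-D3(BJ)/def2-SVP in the gas phase. Against the home level, in electronic energy in the gas phase, the change from B3LYP-D3(BJ)/def2-SVP to PBE0-D3(BJ)/def2-TZVP//B3LYP-D3(BJ)/def2-SVP raises the barrier, counted from the separated molecules, by 1.5 kcal/mol. Its energy balance is a reaction energy in electronic energy between the separate, relaxed molecules of the two sides at PBE0-D3(BJ)/def2-TZVP//B3LYP-D3(BJ)/def2-SVP in the gas phase that comes to -49.6 kcal/mol.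

Then comes a barrier of 19.4 kcal/mol in electronic energy above the separated molecules at ωB97X-D/def2-TZVP//B3LYP-D3(BJ)/def2-SVP in the gas phase. For this one, in electronic energy in the gas phase, the change from B3LYP-D3(BJ)/def2-SVP to ωB97X-D/def2-TZVP//B3LYP-D3(BJ)/def2-SVP raises the barrier, counted from the separated molecules, by 8.7 kcal/mol. The accompanying value is a reaction energy in electronic energy between the separate, relaxed molecules of the two sides at ωB97X-D/def2-TZVP//B3LYP-D3(BJ)/def2-SVP in the gas phase that comes to -45.6 kcal/mol.

The remaining entry is a barrier of 17.1 kcal/mol in electronic energy above the separated molecules at M06-2X/def2-TZVP//B3LYP-D3(BJ)/def2-SVP in the gas phase. Noted as a shift, in electronic energy in the gas phase, the change from B3LYP-D3(BJ)/def2-SVP to M06-2X/def2-TZVP//B3LYP-D3(BJ)/def2-SVP raises the barrier, counted from the separated molecules, by 6.4 kcal/mol. The product side of this entry shows a reaction energy in electronic energy between the separate, relaxed molecules of the two sides at M06-2X/def2-TZVP//B3LYP-D3(BJ)/def2-SVP in the gas phase that comes to -46.0 kcal/mol.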